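`CC(C)[C@:1](C(C)(C)C)([C:6](=[O:2])[O-:7])[N+:3](=[O:5])[O-:10]`

Start with what the drawing alone can vouch for. C1 is a stereocentre carrying four groups: an isopropyl group, a tert-butyl group, a nitro group attached through N3 and a carboxylate group attached through C6. The formal negative charge of the carboxylate group sits on O7, while N3 carries a formal positive charge and O10 a formal negative one. The step as drawn is `CC(C)[C@:1](C(C)(C)C)([C:6](=[O:2])[O-:7])[N+:3](=[O:5])[O-:10]>>CC(C)[C:1](C(C)(C)C)=[N+:3]([O-:5])[O-:10].[C:6](=[O:2])=[O:7]`. As drawn, from left to right, this step is a loss of carbon dioxide from a nitroacetate anion.

What has to change? C6-C1 breaks. On the side of the departing carbon dioxide, O7-C6 rises to a double bond. On the other side, C1-N3 rises to a double bond and N3-O5 drops to a single bond, leaving N3 with two formally negative oxygens, O5 and O10.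

A sceptic now asks what "the barrier" of this step can mean. How high is it? Counted from which structure, and in what kind of energy? Does the figure stay put when the method changes, or when the surrounding medium does? And where does the step end, relative to its start?

Fix the terms before accepting any figure: what follows is electronic energy at ωB97M-V/def2-TZVP on geometries from B3LYP-D3(BJ)/ma-def2-SVP (with p functions on hydrogen) in a conductor-like polarizable continuum model of water, with each barrier counted from the reactant at its lowest located minimum, wherever nothing else is named; the geometries were optimised in that medium too. For this saddle point the calculation finds a barrier of 18.6 kcal/mol at ωB97M-V/def2-TZVP//B3LYP-D3(BJ)/ma-def2-SVP (with p functions on hydrogen) in a conductor-like polarizable continuum model of water, in electronic energy, above the reactant at its lowest located minimum.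

That is one figure from one method. What do other methods say about identical structures? On the geometries optimised at B3LYP-D3(BJ)/ma-def2-SVP (with p functions on hydrogen), the saddle point's and those of the minima on both sides, the barrier in electronic energy above the reactant at its lowest located minimum in a conductor-like polarizable continuum model of water comes to 14.2 kcal/mol at B3LYP-D3(BJ)/ma-def2-SVP (with p functions on hydrogen), 17.1 kcal/mol at M06-2X/def2-TZVP, 15.5 kcal/mol at PBE0-D3(BJ)/def2-TZVP and 18.6 kcal/mol at ωB97M-V/def2-TZVP.

What part does the surrounding medium play in the climb? Three comparisons address that. For the first, going from the gas phase to a conductor-like polarizable continuum model of dichloromethane at B3LYP-D3(BJ)/ma-def2-SVP (with p functions on hydrogen), both on the geometries optimised in a conductor-like polarizable continuum model of water, in electronic energy, raises the barrier, counted from the reactant at its lowest located minimum, by 4.7 kcal/mol. For the second, going from the gas phase to a conductor-like polarizable continuum model of acetonitrile at B3LYP-D3(BJ)/ma-def2-SVP (with p functions on hydrogen), both on the geometries optimised in a conductor-like polarizable continuum model of water, in electronic energy, raises the barrier, counted from the reactant at its lowest located minimum, by 5.2 kcal/mol. For the third, going from the gas phase to a conductor-like polarizable continuum model of water at B3LYP-D3(BJ)/ma-def2-SVP (with p functions on hydrogen), both on the geometries optimised in a conductor-like polarizable continuum model of water, in electronic energy, raises the barrier, counted from the reactant at its lowest located minimum, by 5.2 kcal/mol.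

One question remains: where does the step lead? The step has a reaction energy of 10.0 kcal/mol at ωB97M-V/def2-TZVP//B3LYP-D3(BJ)/ma-def2-SVP (with p functions on hydrogen) in a conductor-like polarizable continuum model of water, in electronic energy, between the minima at the two ends of the path. It also has a reaction energy of 7.9 kcal/mol at B3LYP-D3(BJ)/ma-def2-SVP (with p functions on hydrogen) in a conductor-like polarizable continuum model of water, in electronic energy, between the minima at the two ends of the path.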